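In the reactant `N[CH:7]([NH:8][NH2:3])[CH3:2]`, the carbon C7 bears an amino group, the methyl carbon C2, the nitrogen N8 of a hydrazinyl group and one hydrogen. N8 carries one hydrogen and is bonded to the terminal nitrogen N3, which carries two hydrogens, H3 among them. Read along the skeleton, C2, C7, N8 and N3 form an open chain, with H3 at the N3 end and three methyl hydrogens at the C2 end. The reaction as drawn is `N[CH:7]([NH:8][NH2:3])[CH3:2]>>[H]/[N:3]=[NH+:8]/[CH-:7]N.[CH4:2]`. The steps classed with this one are steps that start from one molecule, taken from a public data set and computed anew; they share one pattern of bonds with it: a carbon-hydrogen bond forms, a carbon-carbon bond breaks, a hydrogen-nitrogen bond breaks and a nitrogen-nitrogen single bond becomes a double bond. Of a structure only the changing bonds, and which of them have an atom in common, decide on membership; 10 non-hydrogen atoms is the largest member's size. The step starts from one molecule and ends in two. The C7-C2 bond breaks, which detaches the methyl carbon from C7. The N3-H3 bond breaks as well, and H3 passes from one end of the chain to the other: the C2-H3 bond forms. C2, now bearing four hydrogens, leaves as methane, `C`. The other product, `[H]/[N:3]=[NH+:8]/[CH-:7]N`, has a new nitrogen-nitrogen double bond between N3 and N8. In it, N3 bears one hydrogen, N8 bears one hydrogen and a formal positive charge, and C7 bears one hydrogen, the amino group and a formal negative charge. B3LYP-D3(BJ)/def2-SVP, gas phase, for energies, geometries and harmonic frequencies alike; in this class one molecule passes through the saddle point, and both barriers count from the minimum at the reactant end of the path. A barrier with zero-point energy is the electronic barrier plus the change in the energy that vibrations retain at absolute zero. This step's barrier: 59.0 kcal/mol in electronic energy, 53.8 kcal/mol with zero-point energy; the correction is -5.2 kcal/mol. Counted over 51 of the class's steps, the correction has a median of -5.3 kcal/mol; the middle four fifths reach from -6.0 kcal/mol to -4.7 kcal/mol; the step told here lies inside that range. The rule to carry over: electronic barrier less 5.3 kcal/mol gives the barrier with zero-point energy, within 0.7 kcal/mol for at least four in five counted steps. Applied here the rule yields 53.7 kcal/mol, the calculation 53.8 kcal/mol; that leaves 0.1 kcal/mol, which is inside the margin. With the geometries unchanged, a better level, ωB97M-V/def2-TZVP, gives this step an electronic barrier of 66.6 kcal/mol.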